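`FC(F)(F)[C:9]#[N+:3][O-:6].C[C:2](C1CC1)=[S:1]>>C[C@@:2]1(C2CC2)[O:6][N:3]=[C:9](C(F)(F)F)[S:1]1`

`C=C[C:9]#[N+:3][O-:6].C[C:2](C1CC1)=[S:1]>>C=C[C:9]1=[N:3][O:6][C@@:2](C)(C2CC2)[S:1]1`

The pair shown is made of two reactions of a single class: from left to right as drawn, a 1,3-dipolar cycloaddition of a nitrile oxide to a thiocarbonyl group each time.

Same in both reactions: the thiocarbonyl partner, with S1 double-bonded to C2 and C2 carrying a methyl and a cyclopropyl group, and the nitrile oxide chain of C9, N3 and O6, drawn with a formal plus on N3 and a formal minus on O6. Left-hand side, each time: those two separate molecules. Right-hand side, each time: one uncharged molecule with a ring of five atoms, running C2, O6, N3, C9, S1. New on the right are C9-S1 and O6-C2, the two bonds that form. S1-C2 drops to a single bond. C9-N3 is drawn triple on the left and double on the right. Nothing comes apart completely: every pair of atoms bonded on the left is still bonded on the right. The one changed group is the one on C9: a trifluoromethyl group in the trifluoromethyl member, a vinyl group in the vinyl member. On the left it is attached to the nitrile oxide carbon C9. On the right it is attached to the ring carbon C9, between N3 and S1. On both sides it sits directly on an atom whose bonds change.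

The structures of reactants and products were optimised once, in the gas phase, and both media use them; the level B3LYP-D3(BJ)/def2-SVP and electronic energy are common to the four reaction energies; reaction energies are ranked with their signs, the more negative being the lower, and not ranked at 1.0 kcal/mol or less apart; either member's reaction energy is a difference between the separate, relaxed molecules of the two sides: right-hand side less left-hand side. In the gas phase, -41.3 kcal/mol is computed as the reaction energy of the trifluoromethyl member, -38.0 kcal/mol as that of the vinyl member; the trifluoromethyl member's reaction energy is the lower of the two, by 3.3 kcal/mol. For the reaction energy in a conductor-like polarizable continuum model of toluene the calculation returns -40.6 kcal/mol for the trifluoromethyl member and -36.7 kcal/mol for the vinyl member: a difference of 3.9 kcal/mol, and the trifluoromethyl member lies lower. Run the vinyl member's reaction forwards and the trifluoromethyl member's backwards, on paper: the energy of that exchange is the vinyl member's reaction energy less the trifluoromethyl member's. As the medium changes, the trifluoromethyl member's reaction energy shifts by +0.7 kcal/mol, the vinyl member's by +1.3 kcal/mol; with its sign, the difference is +3.3 kcal/mol before and +3.9 kcal/mol after the change, 0.6 kcal/mol apart. For 83 pairs from 59 reactions of the class, a reaction energy shifts by 1.0 kcal/mol in the median, a difference by 0.1 kcal/mol (sizes only); eight in ten differences change by 0.5 kcal/mol at most; a lower member is named in the gas phase in 55 pairs; in the conductor-like model of toluene that member stays lower in 53, gives way in none, and the call is too close in 2; this pair was itself counted. Looking ahead to the next pair of this class, the difference in the gas phase is kept as the estimate in the conductor-like model of toluene, with 0.5 kcal/mol either way covering eight cases out of ten; of the 55 ranked pairs the ranking survives in 53; for a single reaction energy the median shift is 1.0 kcal/mol, two times the difference's 0.1 kcal/mol or more; whether the continuum model is right in itself, these counts do not say. For this pair the rule is off by 0.6 kcal/mol, a miss outside the 0.5 kcal/mol that covers eight pairs in ten; in the gas phase as in the conductor-like model of toluene, the lower reaction energy belongs to the trifluoromethyl member.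

How often such an estimate holds was counted on some computed cases of the class; for further cases it may hold less often.

B3LYP-D3(BJ)/def2-SVP puts the gas-phase reaction energies too high: on the same geometries ωB97M-V/def2-TZVP gives -49.5 kcal/mol for the trifluoromethyl member and -45.6 kcal/mol for the vinyl member.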